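Read the bonds to be made and broken straight off the labels in this reaction: `[N-:3]=[N+:5]=[O:4].C[C:9]#[C:2]Cc1ccccc1>>C[c:9]1[n:3][n:5][o:4][c:2]1Cc1ccccc1`. As drawn, from left to right, this step is a 1,3-dipolar cycloaddition of nitrous oxide to an alkyne. What do you need to make? Two new bonds: O4-C2 and N3-C9. On the left you have two separate molecules. One is nitrous oxide, `[N-:3]=[N+:5]=[O:4]`, a chain of three atoms with N5 in the middle; as drawn, N5 carries the formal positive charge, N3 at one end carries the formal negative charge, and O4 stands at the other end. The other is the alkyne `C[C:9]#[C:2]Cc1ccccc1`, whose triple bond joins C9 and C2. What sits on those two carbons? C9 bears a methyl group and C2 a benzyl group. Which end meets which? O4 goes to the benzyl-bearing C2, and N3 to the methyl-bearing C9. On the right you have one molecule, `C[c:9]1[n:3][n:5][o:4][c:2]1Cc1ccccc1`, with a ring of five atoms and no formal charge. And what is gone? No pair of bonded atoms comes apart as drawn. What goes is multiple bonding: C2-C9, a triple bond in the alkyne, is a ring bond in the product, and O4-N5 and N5-N3, each drawn double in nitrous oxide, are ring bonds too. A single level serves throughout, B3LYP-D3(BJ)/def2-SVP in the gas phase, for geometries and harmonic frequencies too; for both reaction energies the reactant side's energy is taken off the product side's: a difference between the separate, relaxed molecules of the two sides; throughout this class two molecules become one; free energies are for ideal gases at 298.15 K, each species at 1 atm. This step's reaction energy is -45.2 kcal/mol in electronic energy and -30.3 kcal/mol in free energy: a correction of +14.9 kcal/mol. +12.9 kcal/mol is the entropy term by itself: two freely moving molecules have become one, which trades translation and rotation for vibration; zero-point energy and thermal enthalpy make up the other +2.0 kcal/mol of the correction. For the 22,021 computed steps of whatever class in which two molecules become one, the largest with 28 non-hydrogen atoms, around a median of +18.1 kcal/mol, four in five of the corrections lie from +16.1 kcal/mol to +19.7 kcal/mol; for a similar step of a class not counted here: add 18.1 kcal/mol to its electronic reaction energy; margin 2.0 kcal/mol. That count is mostly of cycloadditions, though, and a whole class of any kind can lie outside its margin, often at about 15 kcal/mol. +15.6 kcal/mol is the median correction of 56 counted steps of this one class; four in five of them lie from +14.5 kcal/mol to +16.6 kcal/mol; this step's own correction lies inside that range. For a further step of the class: add 15.6 kcal/mol to its electronic reaction energy to obtain the one in free energy; margin 1.1 kcal/mol (how far that range reaches from its median); the two margins come from how far the corrections scatter; the error of the level itself is in neither. Worked on this step, the rule by the count of molecules gives -27.1 kcal/mol; computed: -30.3 kcal/mol; 3.2 kcal/mol apart, outside the count's margin of 2.0 kcal/mol. The class's rule, worked likewise: -45.2 kcal/mol plus 15.6 kcal/mol gives -29.6 kcal/mol, 0.7 kcal/mol from the computed -30.3 kcal/mol, inside the class's margin of 1.1 kcal/mol; on this step the class's rule is the closer of the two.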